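Two bonds have to be made and one broken in `O=C1C[C@@H](c2ccc([CH:7]=[O:4])cc2)CO1.O=[C:11]([C@H]1CCC[N:2]1[C:5]1=[CH:3]CCCC1)[OH:10]>>O=C1C[C@@H](c2ccc([C@@H:7]([OH:4])[C@@H:3]3CCCC/[C:5]3=[N+:2]3\CCC[C@@H]3[C:11](=O)[O-:10])cc2)CO1`: C7-C3 and O4-H10 form, while H10-O10 breaks. In the substrate `[O:4]=[CH:7]c1ccc([C@H]2COC(=O)C2)cc1`, C7 is the aldehyde carbon, doubly bonded to O4 and attached to a benzene ring. In the cyclohexanone proline enamine `O=[C:11]([OH:10])[C@H]1CCC[N:2]1[C:5]1=[CH:3]CCCC1`, N2 carries C5, which is doubly bonded to C3, and the carboxylic acid group holds H10 on O10. Between the two sides, C5-C3 drops to a single bond, N2-C5 rises to a double bond and O4-C7 drops to a single bond. In the product, C7 carries the hydroxyl group and is joined to C3; N2 bears a positive formal charge and O10 a negative one. As drawn, the step is an addition of a proline enamine to an aldehyde. OrbMol v2, a neural network potential, gave the structures and energies.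

Which number is the barrier of this step? How far does it move with the kind of energy, and how far with the zero of the count? For the numbers below, read electronic energy, gas phase, counted from the separated molecules, where nothing else is named. The calculation places the saddle point at an 8.1 kcal/mol barrier above the separated molecules, in electronic energy. Only one starting conformer was followed. A fit to DFT on like steps has the saddle point lowered by three tenths of a kcal/mol.

The treatment of low modes after Grimme gives each vibration an entropy between that of a harmonic oscillator and that of a free rotor, the closer to the rotor the softer the vibration, while zero-point energy and enthalpy stay harmonic. Turning to the kind of energy, free energy (Grimme, 1 atm) in place of electronic energy raises the barrier, counted from the separated molecules, by 15.2 kcal/mol. The barrier then reads as a 23.3 kcal/mol barrier above the separated molecules, in free energy (Grimme, 1 atm). With the other standard state, free energy (Grimme, 1 M) in place of electronic energy raises the barrier, counted from the separated molecules, by 13.3 kcal/mol. This count yields a 21.4 kcal/mol barrier above the separated molecules, in free energy (Grimme, 1 M).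

From where is the barrier counted? The two partners offer a second zero, and counted from the complex of the two partners the barrier in electronic energy is 11.3 kcal/mol higher than counted from the separated molecules. That zero yields a 19.4 kcal/mol barrier above the complex of the two partners, in electronic energy. Its free-energy counterpart is a 19.4 kcal/mol barrier above the complex of the two partners, in free energy (Grimme, 1 atm).

The step has a reaction energy that comes to 8.5 kcal/mol between the minima at the two ends of the path, in electronic energy. The potential stands in for ωB97M-V/def2-TZVPD.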